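Look at the groups around the reacting atoms in `CC(=O)[N-:9][N+:4](C)=[CH2:3].O=C[CH:8]=[CH2:1]>>CC(=O)[N:9]1[N:4](C)[CH2:3][CH2:1][C@H:8]1C=O`. The step drawn here, read from left to right, is a 1,3-dipolar cycloaddition of an azomethine imine to an alkene. What sits at each reacting atom of the dipole `[CH2:3]=[N+:4](C)[N-:9]C(C)=O`? N9 carries the formal negative charge and an acetyl group, N4 carries the formal positive charge and a methyl group, and C3 is a methylene end, double-bonded to N4. And the alkene `[CH2:1]=[CH:8]C=O`? You see C1 as its methylene end, while C8 bears a hydrogen and a formyl group. Now turn to the product, `CC(=O)[N:9]1[C@H:8](C=O)[CH2:1][CH2:3][N:4]1C`, which has no formal charges. What is new in it? Two bonds form: C3-C1 forms, joining the two methylene ends, and N9-C8 forms, joining the acetyl-bearing nitrogen to the formyl-bearing carbon. What is gone? The two double bonds: C3-N4 drops to a single bond, and C1-C8 drops to a single bond. The product holds a five-membered ring with its two nitrogens adjacent. What has become of the carbons? C3 and C1 are ring methylene groups, and C8 is a stereocentre, drawn with one configuration, carrying a hydrogen, the formyl group, N9 and C1. The energies are electronic, in the gas phase; a reaction energy is the difference between the separate, relaxed molecules of the two sides; one set of geometries, optimised at B3LYP-D3(BJ)/def2-SVP, serves both levels. This step's reaction energy is -46.4 kcal/mol at M06-2X/def2-TZVP and -48.7 kcal/mol at ωB97M-V/def2-TZVP: a shift of -2.3 kcal/mol. In this class, with 238 steps counted, the shift has its median at -2.9 kcal/mol; -3.4 kcal/mol to -2.3 kcal/mol holds eight of ten; this step is among those counted and lies at the upper end of that span. For a further step in this class, the reaction energy at ωB97M-V/def2-TZVP is estimated as the one at M06-2X/def2-TZVP less 2.9 kcal/mol, usually to within 0.6 kcal/mol (how far the span above reaches from its median); the margin is on the shift between the two levels alone, not on how accurate either level is. This step by the rule: -46.4 kcal/mol less 2.9 kcal/mol comes to -49.3 kcal/mol; the value computed at ωB97M-V/def2-TZVP is -48.7 kcal/mol, a gap of 0.6 kcal/mol, inside the margin.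

How often such an estimate holds was counted on some computed cases of the class; for further cases it may hold less often.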